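`Cl[C:7][CH2:2]c1ccccn1`

H2-C7 has to form and H2-C2 has to break in `Cl[C:7][CH2:2]c1ccccn1>>Cl/[CH:7]=[CH:2]/c1ccccn1`. Nothing beyond that drawing is taken on trust here. On the left, C7 is bonded to chlorine and to C2 and to nothing else. C2 carries H2, a second hydrogen and the pyridine ring, attached through the ring carbon next to the ring nitrogen. On the right, C7 is bonded to chlorine, to the former H2 and to C2, and C2 keeps its second hydrogen and the ring. So H2 moves from one carbon to its neighbour, and no other atom changes its partner. C2-C7 is drawn single on the left and double on the right. Count the bonds at C7: two on the left, four on the right once the double bond to C2 is counted twice. The bonds of the ring are drawn alike on both sides.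

The step drawn here, read from left to right, is a 1,2-shift of hydrogen in a singlet carbene.

A drawing shows only the two ends of the path. The distances and the energies between them have to come from the calculation. Unless something else is named, barriers are counted from the minimum at the reactant end of the path and given in electronic energy, in the gas phase, at B3LYP-D3(BJ)/def2-SVP. By bond order is meant the Wiberg bond order in the IAO basis, by charge the IAO charge.

H2 is the atom to check, with C2 on one side of it and C7 on the other. On the way up, where does H2 stand between C2 and C7, and what has that cost? 23% into the stretch of the path in which the bonds change, the electronic energy at B3LYP-D3(BJ)/def2-SVP in the gas phase stands at 5.1 kcal/mol above the minimum at the reactant end of the path; H2-C7 is 1.61 Å long (bond order 0.19), H2-C2 is 1.16 Å long (0.71).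

Where on this stretch does the transition state lie? The transition state lies at 50% of the stretch of the path in which the bonds change. And is that transition state early or late? Judged by how far the bond changes have come at the transition state, 44% on average (under 40% early, over 60% late), the transition state is central; the per cent of the stretch says where it lies on the way, which is another measure. How high is the barrier that H2 has to cross? The calculation finds a barrier of 8.8 kcal/mol at B3LYP-D3(BJ)/def2-SVP in the gas phase, in electronic energy, above the minimum at the reactant end of the path. A further calculation gives a barrier of 9.0 kcal/mol at ωB97M-V/def2-TZVP//B3LYP-D3(BJ)/def2-SVP in the gas phase, in electronic energy, above the minimum at the reactant end of the path. Along the path the bonds change in one stage.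

C7 is the atom to check next. Once H2 has crossed, does H2-C2 really let go, and how firmly is H2-C7 in place? 89% into the stretch of the path in which the bonds change, the electronic energy at B3LYP-D3(BJ)/def2-SVP in the gas phase stands at 11.7 kcal/mol below the minimum at the reactant end of the path; H2-C7 is 1.15 Å long (bond order 0.85), H2-C2 is 1.67 Å long (0.08). From the point at 89% of that stretch the energy has 51.9 kcal/mol yet to fall to the minimum at the product end of the path. The step has a reaction energy of -63.6 kcal/mol at B3LYP-D3(BJ)/def2-SVP in the gas phase, in electronic energy, between the minima at the two ends of the path.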